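`CO[c:4]1o[cH:6][cH:5][cH:8]1.FC(F)[CH:1]=[O:2]`

A student asks: what changes at the transition state of this cycloaddition when the group on C1 is 2-chlorophenyl and when it is difluoromethyl?

Let us start with the drawing, `CO[c:4]1o[cH:6][cH:5][cH:8]1.FC(F)[CH:1]=[O:2]>>CO[C@:4]12O[C@H:6]([CH:5]=[CH:8]1)[O:2][C@@H:1]2C(F)F`. The furan carries its methoxy group on C4, and C6 is the other carbon bonded to the ring oxygen. The aldehyde brings C1 and O2, joined as the carbonyl group, with difluoromethyl on C1. In the second member the aldehyde is `[O:2]=[CH:1]c1ccccc1Cl`, with 2-chlorophenyl on C1, and everything else stays the same. Two bonds form, C4-C1 and C6-O2. C1-O2 drops to a single bond, C4-C8 and C5-C6 drop to single bonds, and C8-C5 rises to a double bond. The group that varies sits directly on C1, an atom that gains a new bond.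

What should that do? The forecaster reasoned that the two fluorines would pull density from C1 and make the carbonyl more electrophilic. The forecaster expected the 2-chlorophenyl ring to conjugate with the carbonyl and leave C1 less electrophilic. The forecaster concluded that the difluoromethyl member would have the lower barrier, and it guessed a size for the gap.

Unless the sentence names something else, read every energy as electronic energy at ωB97M-V/def2-TZVP on geometries from B3LYP-D3(BJ)/def2-SVP in the gas phase and every barrier as measured from the separated molecules. On the ordering of the two barriers, the blind forecast that the difluoromethyl member would have the lower barrier holds: the barrier in electronic energy above the separated molecules at ωB97M-V/def2-TZVP//B3LYP-D3(BJ)/def2-SVP in the gas phase for the 2-chlorophenyl member, 23.2 kcal/mol, is higher than that for the difluoromethyl member, 17.9 kcal/mol. The blind forecast of 4.0 kcal/mol for the gap by which the difluoromethyl member would lie below the other, both barriers taken in electronic energy above the separated molecules at ωB97M-V/def2-TZVP//B3LYP-D3(BJ)/def2-SVP in the gas phase, came out 1.3 kcal/mol too small, which counts as a hit. In the calculation, the barrier in electronic energy above the separated molecules at ωB97M-V/def2-TZVP//B3LYP-D3(BJ)/def2-SVP in the gas phase of the difluoromethyl member lies 5.3 kcal/mol below that of the 2-chlorophenyl member.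

Now let us look at each transition state. The charges are IAO charges and the bond orders are of Wiberg's kind, in the IAO basis, at B3LYP-D3(BJ)/def2-SVP. Start at the atom that carries the varied group, C1, and its new bond C4-C1. Here the calculation finds that C4-C1 at the transition state of the difluoromethyl member, 1.93 Å, is shorter than that bond at the transition state of the 2-chlorophenyl member, 2.02 Å. At the other new bond, C6-O2 at the transition state of the 2-chlorophenyl member, 1.85 Å, is shorter than that bond at the transition state of the difluoromethyl member, 2.01 Å. Within each member, at the transition state of the difluoromethyl member, C4-C1 is further along than C6-O2, while C4-C1 and C6-O2 are about equally far along at the transition state of the 2-chlorophenyl member.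

Next come the charges on the reacting atoms. Of the carbons, the two members are about the same in the charge on C4, the charge on C6 and the charge on C1, all at the transition state. The oxygen end shows a charge of -0.47 e on O2 at the transition state of the difluoromethyl member beside a charge of -0.45 e on O2 at the transition state of the 2-chlorophenyl member. As for the place of the saddle point along the path, the transition state is central in both members. At the far end of the step, the reaction energy in electronic energy between the separate, relaxed molecules of the two sides at ωB97M-V/def2-TZVP//B3LYP-D3(BJ)/def2-SVP in the gas phase for the 2-chlorophenyl member, -0.2 kcal/mol, is higher than that for the difluoromethyl member, -6.5 kcal/mol. Repeated with the method that supplied the geometries, the barrier in electronic energy above the separated molecules at B3LYP-D3(BJ)/def2-SVP in the gas phase for the difluoromethyl member, 14.9 kcal/mol, is lower than that for the 2-chlorophenyl member, 21.2 kcal/mol.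

Does the C4-C1 distance go along with the barrier here?

In this pair the lower barrier in electronic energy above the separated molecules at ωB97M-V/def2-TZVP//B3LYP-D3(BJ)/def2-SVP in the gas phase goes with the shorter C4-C1 distance at the transition state.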